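In `COC(=O)c1ccc(/[N:3]=[CH:1]/[O:9][C:6](C)=O)cc1>>COC(=O)c1ccc([N:3]([CH:1]=[O:9])[C:6](C)=O)cc1`, N3-C6 forms. O9-C6 breaks. The step drawn here, read from left to right, is a Mumm rearrangement. The reactant `COC(=O)c1ccc(/[N:3]=[CH:1]/[O:9][C:6](C)=O)cc1` is built on a benzene ring with two substituents in para relation: a methyl ester group on one ring carbon and N3 on the carbon opposite. N3 carries no hydrogen; its bonds run to the ring and, as a double bond, to C1. C1 bears one hydrogen and a single bond to O9. O9 links C1 to C6, the carbonyl carbon of an acetyl group, which also bears a methyl group and a doubly bound oxygen without a label. The chain N3, C1, O9, C6 runs through four atoms, and its two ends are the atoms of the bond that forms. Neither side of the arrow carries a formal charge, and both sides hold the same atoms. Two further bonds change their order: C1-O9 rises to a double bond and C1-N3 drops to a single bond. The benzene ring and the methyl ester group stand outside these changes. What is new in the product `COC(=O)c1ccc([N:3]([CH:1]=[O:9])[C:6](C)=O)cc1` is an imide nitrogen: N3 bears three single bonds, to the ring, to C1 and to C6, and carries two acyl groups. C1 and O9 now form a formyl group, and C6 keeps its methyl group and its carbonyl oxygen as the acetyl group on nitrogen. On geometries from B3LYP-D3(BJ)/def2-SVP throughout: electronic energies in the gas phase, with barriers from the reactant at its lowest located minimum. At B3LYP/def2-SVP this step's barrier is 24.3 kcal/mol, at B3LYP-D3(BJ)/def2-SVP 22.3 kcal/mol: a move by -2.0 kcal/mol. Among the 52 steps of its class computed alike the median move is -0.9 kcal/mol; between -1.8 kcal/mol and +0.3 kcal/mol lie eight of ten: this step lies under the lower end of that span. In eight of ten or more of these steps the class's median, added to the barrier at B3LYP/def2-SVP, gave the barrier at B3LYP-D3(BJ)/def2-SVP to within 1.2 kcal/mol: on a next step of the class computed alike allow for that much. For this step the sum is 23.4 kcal/mol and the barrier at B3LYP-D3(BJ)/def2-SVP 22.3 kcal/mol: 1.1 kcal/mol apart, within the allowance; that allowance is the span's longer side: a step can lie beyond the nearer end of the span and within the allowance; without the median added the miss is 2.0 kcal/mol; this step is itself among the 52 steps counted.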